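`C[Si](C)(C)C[NH2+:4][BH3-:7].C[CH:9]=[O:2]>>C[Si](C)(C)C[NH:4][BH2:7].C[CH2:9][OH:2]`

`C[Si](C)(C)C[NH2+:4][BH3-:7].[CH2:9]=[O:2]>>C[Si](C)(C)C[NH:4][BH2:7].[CH3:9][OH:2]`

One class holds both reactions shown: taken from left to right as drawn, either one is a transfer of two hydrogens from an amine borane to a carbonyl group.

Same in both reactions: the left-hand side holds the amine borane `[BH3-:7][NH2+:4]C[Si](C)(C)C`, with H4 on N4, H7 on B7, a formal plus charge on N4 and a formal minus charge on B7. The right-hand side holds `BNC[Si](C)(C)C`, and those two formal charges are gone. Now the carbonyl partner: on the left-hand side it is `CC=O` in the methyl member and `C=O` in the hydrogen member. The alcohol on the right-hand side is `CCO` in the methyl member and `CO` in the hydrogen member.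

Bond changes, one list for both members. New on the right-hand side: H4-O2 and H7-C9. Gone from the left-hand side: H4-N4 and B7-H7. C9-O2 drops to a single bond.

The one changed group is the group on C9: methyl in the methyl member, hydrogen in the hydrogen member. Its place is worth writing down, since it stands directly on an atom whose bonds change. On the left-hand side, C9 carries this group, one other hydrogen and O2. On the right-hand side, the group is still on C9, which now carries the former H7 as well, and O2 carries the former H4.

Reaction energies are ranked with their signs, the more negative being the lower, and not ranked at 1.0 kcal/mol or less apart; the level B3LYP-D3(BJ)/def2-SVP and the gas phase are common to the four reaction energies; either member's reaction energy is a difference between the separate, relaxed molecules of the two sides: right-hand side less left-hand side; structures are not part of the comparison: reactants and products are those of B3LYP-D3(BJ)/def2-SVP, and so are the harmonic frequencies; in the zero-point-corrected energy each molecule's electronic energy is raised by the zero-point energy of its harmonic vibrations.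

In electronic energy the methyl member shows a reaction energy of -18.7 kcal/mol, the hydrogen member one of -24.2 kcal/mol: the hydrogen member is lower in reaction energy by 5.5 kcal/mol.

For the reaction energy in the zero-point-corrected energy the calculation returns -17.3 kcal/mol for the methyl member and -22.8 kcal/mol for the hydrogen member; the difference comes to 5.5 kcal/mol, and the lower value belongs to the hydrogen member.

The difference, the hydrogen member's reaction energy less the methyl member's, is itself a reaction energy: that of a formal exchange, the hydrogen member's reaction run forwards and the methyl member's run backwards.

As the kind of energy changes, the methyl member's reaction energy shifts by +1.4 kcal/mol, the hydrogen member's by +1.4 kcal/mol: the difference stays at -5.5 kcal/mol, the same to the tenth.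

From 249 reactions of this class 271 pairs were formed and counted: the median shift of a reaction energy is 1.5 kcal/mol in size, the median change of a difference 0.2 kcal/mol; eight in ten differences change by 0.4 kcal/mol or less; ranking is possible in electronic energy for 198 pairs: in the zero-point-corrected energy the ranking comes out the same in 186, opposite in none, too close to call in 12; this pair was itself counted.

For a pair of the class that was not counted, no correction is applied: the difference in electronic energy is taken over in the zero-point-corrected energy, and eight times out of ten that misses by 0.4 kcal/mol or less; the ranking is kept in 186 of 198 ranked pairs; for a single reaction energy the median shift is 1.5 kcal/mol, two times the difference's 0.2 kcal/mol or more; agreement between the two settings is counted; the accuracy of the harmonic treatment is a separate matter.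

In this pair the difference is the same to the tenth at both settings, within the rule's 0.4 kcal/mol; the hydrogen member stays the lower member, in electronic energy and in the zero-point-corrected energy.

How often such an estimate holds was counted on some computed cases of the class; for further cases it may hold less often.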